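The ring of reacting atoms at the transition state has five members, and the reaction as drawn names them: `[CH2:6]=[S+:9][O-:1].CC(C)C(=O)[CH:3]=[CH2:7]>>CC(C)C(=O)[C@H:3]1[O:1][S:9][CH2:6][CH2:7]1`. One molecule, `[CH2:6]=[S+:9][O-:1]`, brings a chain of three atoms: C6 is double-bonded to S9, which carries O1, with a formal positive charge on sulfur and a formal negative charge on oxygen. The other, `CC(C)C(=O)[CH:3]=[CH2:7]`, brings the double bond C7-C3, with a carbonyl group on C3. Reading across the arrow, two bonds form, C6-C7 and O1-C3, and they close the ring of the product. C6-S9 and C7-C3 each drop to a single bond. The step drawn here, read from left to right, is a 1,3-dipolar cycloaddition of a sulfine (a thiocarbonyl oxide) to an alkene.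

The saddle point is exo and s-cis: the non-reacting carbonyl group on C3 has its oxygen on the same side of its bond to C3 as the double bond C7-C3. This saddle point and the minima on both sides were optimised at B3LYP-D3(BJ)/def2-SVP, and every other level in this account is a single point on those geometries. What barrier does each level give for this step? How far does each value lie from the value at the geometry's own level? And what reaction energy does each level give?

Barriers are counted from the separated molecules; unless something else is named they are given in electronic energy, in the gas phase, at B3LYP-D3(BJ)/def2-SVP. For this saddle point the calculation gives a barrier in electronic energy above the separated molecules at B3LYP-D3(BJ)/def2-SVP in the gas phase that comes to 2.3 kcal/mol. The single point with the second basis set yields a barrier in electronic energy above the separated molecules at B3LYP-D3(BJ)/6-31G(d)//B3LYP-D3(BJ)/def2-SVP in the gas phase that comes to 2.6 kcal/mol. The single point with the second functional yields a barrier in electronic energy above the separated molecules at PBE0-D3(BJ)/def2-SVP//B3LYP-D3(BJ)/def2-SVP in the gas phase that comes to 1.7 kcal/mol. Beside it stands a barrier in electronic energy above the complex of the two partners at PBE0-D3(BJ)/def2-SVP//B3LYP-D3(BJ)/def2-SVP in the gas phase that comes to 11.9 kcal/mol. Keep basis-set superposition in mind: with a double-zeta basis, partners that sit close use each other's basis functions, so the complex and the saddle point both come out a few kcal/mol too low relative to the separated molecules.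

Now the reaction energies, taken in the same order of levels. For the product `CC(C)C(=O)[C@@H]1CCSO1`, set against the two reactants, the calculation finds a reaction energy of -47.1 kcal/mol in electronic energy between the separate, relaxed molecules of the two sides at B3LYP-D3(BJ)/def2-SVP in the gas phase. The single point with the second basis set has a reaction energy of -45.9 kcal/mol in electronic energy between the separate, relaxed molecules of the two sides at B3LYP-D3(BJ)/6-31G(d)//B3LYP-D3(BJ)/def2-SVP in the gas phase. The single point with the second functional has a reaction energy of -54.6 kcal/mol in electronic energy between the separate, relaxed molecules of the two sides at PBE0-D3(BJ)/def2-SVP//B3LYP-D3(BJ)/def2-SVP in the gas phase.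

That leaves the distance of each barrier from the geometry's own level. For the second basis set, set against B3LYP-D3(BJ)/def2-SVP, B3LYP-D3(BJ)/6-31G(d)//B3LYP-D3(BJ)/def2-SVP moves the barrier, counted from the separated molecules, by 0.3 kcal/mol, which counts as about the same, both in electronic energy in the gas phase. Then, for the second functional, set against B3LYP-D3(BJ)/def2-SVP, PBE0-D3(BJ)/def2-SVP//B3LYP-D3(BJ)/def2-SVP moves the barrier, counted from the separated molecules, by 0.6 kcal/mol, which counts as about the same, both in electronic energy in the gas phase. Outside that comparison, ωB97M-V/def2-TZVP, which benchmarks usually find more accurate, gives this step a barrier of 21.6 kcal/mol above the complex of the two partners and a reaction energy of -37.4 kcal/mol on the same geometries.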